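Take the reaction as drawn, and look to the groups that sit on and next to its reacting atoms: `CCC(=O)[C:3]1=[C:4](Cl)[CH2:1][S:2](=O)(=O)[CH2:6]1>>CCC(=O)[C:3]([C:4](Cl)=[CH2:1])=[CH2:6].O=[S:2]=O`. As drawn, from left to right, this step is a cheletropic loss of sulfur dioxide from a 3-sulfolene to a diene.

What do you see on the left? You see a ring of five members, four carbons and one sulfur, with one carbon-carbon double bond in it. Walk round that ring with me. C3 and C4 carry the double bond, and neither bears a hydrogen. C3 bears a propanoyl group: a ketone carbonyl bound to C3 and carrying an ethyl group. C4 bears a chlorine atom. What sits next to these two atoms? C1 is a methylene joined to C4, and C6 is a methylene joined to C3. Each of these methylene carbons is also bonded to S2, and S2 holds two oxygens by double bonds.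

Which bonds change? Start at the sulfur. C1-S2 breaks and C6-S2 breaks, and S2 leaves with its two oxygens as `O=S=O`. Does the carbon frame come apart? No: C1, C4, C3 and C6 stay linked as a chain of four carbons. What is new in `[CH2:1]=[C:4](Cl)[C:3](=[CH2:6])C(=O)CC`? C1-C4 rises to a double bond, C3-C6 rises to a double bond, and C4-C3 drops to a single bond. C1 and C6 are now methylene ends, C4 keeps its chlorine, and C3 keeps its propanoyl group.

Counted from the reactant at its lowest located minimum: electronic energies, gas phase, geometries from B3LYP-D3(BJ)/def2-SVP throughout. From B3LYP-D3(BJ)/def2-SVP to B3LYP-D3(BJ)/def2-TZVP this step's barrier goes from 21.6 kcal/mol to 27.0 kcal/mol: by +5.4 kcal/mol. In its class, 477 steps computed alike, the same change comes to +5.2 kcal/mol in the median and to between +3.7 kcal/mol and +6.3 kcal/mol in eight of ten: this step lies inside that span. In eight of ten or more of these steps the class's median, added to the barrier at B3LYP-D3(BJ)/def2-SVP, gave the barrier at B3LYP-D3(BJ)/def2-TZVP to within 1.5 kcal/mol: on a next step of the class computed alike allow for that much. Held against this step: the sum, 26.8 kcal/mol, lies 0.2 kcal/mol from the barrier at B3LYP-D3(BJ)/def2-TZVP, 27.0 kcal/mol: inside the allowance. B3LYP-D3(BJ)/def2-TZVP puts this step's barrier too low: on the same geometries ωB97M-V/def2-TZVP gives 34.8 kcal/mol.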